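Two molecules meet in this case, `Fc1ccc([C:2]#[N+:9][O-:5])cc1` and `C[C:1]#[CH:8]`, and the same starting structures can combine in two ways. In the fluorinated molecule a chain of three atoms runs from C2, the carbon that bears the fluorophenyl ring, through N9 to O5; N9 carries the formal positive charge and O5 the formal negative one. In the other molecule a triple bond joins C1, which bears the methyl group, to C8, which bears the hydrogen. Each end of the chain bonds to one carbon of that triple bond, and the drawn product holds a five-membered ring made of C2, N9, O5, C1 and C8.

The fork lies in which carbon goes to which end. On the substituted carbon at oxygen path, drawn as `Fc1ccc([C:2]#[N+:9][O-:5])cc1.C[C:1]#[CH:8]>>C[c:1]1[o:5][n:9][c:2](-c2ccc(F)cc2)[cH:8]1`, C2-C8 forms and O5-C1 forms. Its product, `C[c:1]1[cH:8][c:2](-c2ccc(F)cc2)[n:9][o:5]1`, has the methyl-bearing carbon bonded to oxygen, and C8 keeps its hydrogen between that carbon and C2. On the substituted carbon at carbon path, drawn as `Fc1ccc([C:2]#[N+:9][O-:5])cc1.C[C:1]#[CH:8]>>C[c:1]1[c:2](-c2ccc(F)cc2)[n:9][o:5][cH:8]1`, C2-C1 forms and O5-C8 forms. Its product, `C[c:1]1[cH:8][o:5][n:9][c:2]1-c1ccc(F)cc1`, has the methyl-bearing carbon bonded to C2, and C8 keeps its hydrogen beside the oxygen. The two drawings share every atom and differ in the pairing of those atoms.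

Throughout, the bond orders are of Wiberg's kind, in the IAO basis, at B3LYP-D3(BJ)/def2-SVP. Several questions stand open. How far has each new bond come at the transition state of its path, and do the two new bonds of one path stand at the same point? How high is each barrier, and which path does the calculation favour? The discussion keeps to what the calculation covers: two transition states and two products.

The reacting atoms form a ring of five atoms at the transition state of each path. The two distances across that ring come next, beginning with the pairing that puts the methyl-bearing carbon on oxygen. The optimised structure has C2-C8 at 2.21 Å and O5-C1 at 2.40 Å at the transition state of the substituted carbon at oxygen path. Turning from distance to bond order, C2-C8 has covered 22% of the way to its product bond order, and O5-C1 has covered 15% of the way to its product bond order.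

The rival pairing has its own distances. Across the other ring the calculation finds C2-C1 at 2.24 Å and O5-C8 at 2.26 Å at the transition state of the substituted carbon at carbon path. In bond order, C2-C1 has covered 22% of the way to its product bond order, and O5-C8 has covered 20% of the way to its product bond order.

With both geometries in hand, the energies can enter. Here the level is ωB97M-V/def2-TZVP//B3LYP-D3(BJ)/def2-SVP in the gas phase, energies are told in electronic energy and a barrier is measured from the separated molecules, save where something else is named. For the pair of transition states, from the substituted carbon at carbon path to the substituted carbon at oxygen path the barrier in electronic energy above the separated molecules at ωB97M-V/def2-TZVP//B3LYP-D3(BJ)/def2-SVP in the gas phase goes down by 1.8 kcal/mol, from 16.6 kcal/mol to 14.8 kcal/mol. The substituted carbon at oxygen path is favoured over the substituted carbon at carbon path, of the paths computed.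

What sets the two transition states apart? The question can be put one bond pair at a time. Do the two new bonds of the substituted carbon at carbon path stand level with each other? C2-C1 and O5-C8 are about equally far along at the transition state of the substituted carbon at carbon path. For the pair on the substituted carbon at oxygen path, the discussion leaves the distances and percentages as they were given. Where along the reaction do the two saddle points stand? The transition state is early in both paths.

The products differ as well: the methyl-bearing carbon is bonded to oxygen in one ring and to C2 in the other. How do their energies compare, each counted from the starting pair? The reaction energy in electronic energy between the separate, relaxed molecules of the two sides at ωB97M-V/def2-TZVP//B3LYP-D3(BJ)/def2-SVP in the gas phase on the substituted carbon at carbon path, -81.4 kcal/mol, is higher than that on the substituted carbon at oxygen path, -85.7 kcal/mol.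

The optimised structures come with barriers of their own, and the reader may set them beside the gap given earlier. The barrier in electronic energy above the separated molecules at B3LYP-D3(BJ)/def2-SVP in the gas phase on the substituted carbon at oxygen path, 10.6 kcal/mol, is lower than that on the substituted carbon at carbon path, 13.0 kcal/mol.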